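Which bonds change in the step `C=[C:8]1O[C:2](C)=[C:3](O)[C:6]1=[O:7]>>C=[C:8]1O[C@:2]1(C)[C:3](O)=[C:6]=[O:7]`, and what barrier does it carry? Steps of two public data sets, computed anew, with the same pattern of forming, breaking and order-changing bonds between the same elements make up its class.

The reactant is a five-membered ring of four carbon atoms and one oxygen atom. C2 bears a methyl group, is bonded to the ring oxygen and is joined by a double bond to C3, which bears a hydroxyl group. C3 is bonded to C6, a carbonyl carbon whose oxygen is O7. C6 is bonded on its other side to C8, which carries an exocyclic methylene group and closes the ring through the ring oxygen. The ring oxygen therefore links C2 and C8. The molecule is neutral, and no atom carries a formal charge.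

In the step, C6-C8 breaks, which opens the five-membered ring, and C2-C8 forms across the ring oxygen. C3-C6 rises to a double bond, and C3-C2 drops to a single bond. No hydrogen moves, and the bonds to the methyl, hydroxyl and methylene groups stay in place. At the saddle point C2, C3, C6 and C8 form a four-membered ring, and C6-O7 lies outside it.

The product has a new three-membered ring of C2, C8 and the oxygen atom, an oxirane in which C8 bears the methylene group. C2 now bears four different groups and is drawn as a stereocentre, and its substituent outside the ring is a ketene, with C3 bearing the hydroxyl group.

Geometries from B3LYP-D3(BJ)/def2-SVP; on them electronic energies in the gas phase, barriers from the minimum at the reactant end of the path. Between B3LYP/def2-SVP and B3LYP-D3(BJ)/def2-SVP this step's barrier moves by +0.2 kcal/mol: from 82.8 kcal/mol to 83.0 kcal/mol. Of its class 808 steps are computed alike: for them that move has a median of -0.4 kcal/mol, and eight of ten lie between -1.4 kcal/mol and +0.4 kcal/mol: this step lies inside that span. Between B3LYP/def2-SVP and B3LYP-D3(BJ)/def2-SVP the class's median move is small, -0.4 kcal/mol: on a next step of this class computed alike it is the allowance that counts: 1.0 kcal/mol around the barrier at B3LYP/def2-SVP with the median added, as in eight of ten or more of these steps. For this step the sum is 82.4 kcal/mol and the barrier at B3LYP-D3(BJ)/def2-SVP 83.0 kcal/mol: 0.6 kcal/mol apart, within the allowance; taken as it is, the barrier at B3LYP/def2-SVP misses that at B3LYP-D3(BJ)/def2-SVP by 0.2 kcal/mol; this step is itself among the 808 steps counted.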